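On seeing `c1(cccc(c1)CO)NC(=O)/[CH:7]=[CH:8]/c1cn(-c2ccccc2)nc1-c1cnccc1.[cH:2]1[cH:3][cH:1]o[cH:6]1>>n1n(-c2ccccc2)cc(c1-c1cnccc1)[C@H:8]1[C@H:7](C(=O)Nc2cc(ccc2)CO)[C@H:1]2[CH:3]=[CH:2][C@@H:6]1O2`, the forecaster judged the furan a poor reaction partner. The forecaster reasoned that the reaction would destroy the aromatic stabilisation of the furan ring. The forecaster was shown the structures, the changing bonds, the method and what was asked, but no number. The forecaster judged the alkene only moderately activated. It reasoned that an amide carbonyl should be a weaker acceptor than an ester or anhydride because the nitrogen lone pair would donate into it. The forecaster thought that the electron-rich pyrazole ring on C8 should further lower the electrophilicity of the double bond. It expected part of that conjugation to be lost at the transition state. The forecaster reasoned that substituents on both alkene carbons should add cost at both forming bonds. The forecaster concluded that nothing should offset these costs in the barrier.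

For the geometry, the forecaster reasoned that the carbonyl should polarise the alkene. It judged C8 to be the electrophilic end, and it pictured C7 with enolate-like character. The forecaster inferred that the furan should bond through C6 to C8 first, and that C8-C6 would be the shorter forming bond. The forecaster argued that the pyrazole ring should reduce the polarisation somewhat, and that the gap between the two lengths would be moderate.

The drawing shows a Diels-Alder reaction. In the drawn product, C8-C6 and C7-C1 are bonded, the oxygen bridges C6 and C1, and C2 and C3 are joined by a double bond, while C7-C8, C6-C2 and C3-C1 have become single bonds. The energies and geometries were taken from a neural network potential, OrbMol v2. The potential was built to copy ωB97M-V/def2-TZVPD. Energies and geometries both include a correction from a small network taught on like steps at the potential's target DFT level. Gas-phase electronic energy is meant, counted from the partners' complex. For this step the calculation yields a barrier that comes to 27.0 kcal/mol. The blind forecast of 25.5 kcal/mol for the barrier turned out 1.5 kcal/mol too low. Next comes a reaction energy of -2.8 kcal/mol, from start to end of the path. The optimised product has a C8-C6 separation of 1.57 Å at the end of the path and C7-C1 measuring 1.57 Å at the product end of the path. A single arrangement and conformer of the partners was followed, and a lower one may exist.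

Now the saddle point. Bond orders (Wiberg) and charges were taken from GFN2-xTB. Within the furan ring, the saddle point has a bond order of 1.28 for C6-C2 in the transition state, a bond order of 1.56 for C2-C3 and a bond order of 1.30 for C3-C1. The two alkene carbons share a bond order of 1.40 for C7-C8. Between the partners, the calculation locates a bond order of 0.39 for C8-C6 and C8-C6 measuring 2.07 Å in the transition structure. The forecast of 2.08 Å for C8-C6 lay 0.01 Å too long. The other new contact has a bond order of 0.34 for C7-C1 and C7-C1 measuring 2.15 Å in the transition structure. The guess of 2.36 Å for C7-C1 was 0.21 Å too long. The carbonyl group on the alkene lies away from the diene (exo), and the other approach is not told here.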